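`C[Si](C)(C)O[C@@H:8]1[CH:1]=[CH:6][C:3]1=O`

A trimethylsilyloxy group sits on C8 of the reactant, `C[Si](C)(C)O[C@@H:8]1[CH:1]=[CH:6][C:3]1=O`, and C8 also carries one hydrogen and is a stereocentre as drawn. Directly bonded to C8 stands C3, the ketone carbon. The molecule has one ring, a four-membered ring of carbon atoms, and C1 and C6 are its alkene carbons, with one hydrogen on each.

What stands on the other side? The product, `C[Si](C)(C)O/[CH:8]=[CH:1]\[CH:6]=[C:3]=O`, is an open chain with the silyloxy oxygen on C8 at one end and, at the other end, C3, joined by double bonds to C6 and to its oxygen. The step as drawn is `C[Si](C)(C)O[C@@H:8]1[CH:1]=[CH:6][C:3]1=O>>C[Si](C)(C)O/[CH:8]=[CH:1]\[CH:6]=[C:3]=O`.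

The step drawn here, read from left to right, is an electrocyclic ring opening of a cyclobutenone to a vinylketene.

Which bonds are gone, and which are new? C3-C8 breaks, and the ring opens there. No pair of atoms that stood apart in the reactant is bonded in the product. The change elsewhere lies in the drawn bond order: C1-C8 rises to a double bond, C3-C6 rises to a double bond, and C6-C1 drops to a single bond.

What has become of C8? It is now an alkene carbon and no stereocentre, and the double bond C1-C8 is drawn with the silyloxy oxygen and C6 on the same side.

The level is B3LYP-D3(BJ)/def2-SVP in the gas phase, for geometries and harmonic frequencies too; both reaction energies are differences between the reactant and the product, each at its lowest located minimum, product side less reactant side; in this class one molecule becomes another; each species counts as an ideal gas at 1 atm, 298.15 K.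

A correction of -2.0 kcal/mol leads from this step's reaction energy of -10.7 kcal/mol in electronic energy to -12.7 kcal/mol in free energy.

By itself the entropy term is -1.5 kcal/mol: no molecule is gained or lost, so little free motion is traded for vibration or back; the remaining -0.5 kcal/mol of the correction comes from zero-point energy and thermal enthalpy.

Taking every class together, over 14,077 computed steps in which one molecule becomes another, none larger than 26 non-hydrogen atoms, the median of the corrections is 0.0 kcal/mol and four in five fall between -1.7 kcal/mol and +2.8 kcal/mol; without a class to go by, the estimate is the electronic reaction energy itself, give or take 2.8 kcal/mol.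

Within the class, over 919 counted steps, the correction has its median at -1.8 kcal/mol; -2.7 kcal/mol to -0.9 kcal/mol holds four of five; this step's own correction lies inside that range.

Knowing the class sharpens the estimate: take 1.8 kcal/mol off the electronic reaction energy of a further step to reach the one in free energy, margin 0.9 kcal/mol, as far as that range reaches from the median; it is the correction's spread that the margin measures: how accurate the reaction energy is at this level is another matter.

On this step the coarser rule adds nothing: -10.7 kcal/mol against -12.7 kcal/mol computed, 2.0 kcal/mol apart, inside the coarser rule's margin of 2.8 kcal/mol.

By the class's median, -10.7 kcal/mol less 1.8 kcal/mol, the estimate for this step is -12.5 kcal/mol: a gap of 0.2 kcal/mol to the computed -12.7 kcal/mol, inside the class's margin of 0.9 kcal/mol; here the class's rule comes nearer.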